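Here is the step as drawn: `[OH:3][C@@](C)(c1cccc(c1)F)c1nc(ncc1)Nc1ccc(cc1)C#N.[n+:2]1(ccc(N(C)C)cc1)[C:7](C)=O.[C:8](=O)(C)[O-:5]>>c1cnc(Nc2ccc(C#N)cc2)nc1[C@]([O:3][C:7](=O)C)(C)c1cccc(F)c1.[OH:5][C:8](C)=O.N(c1cc[n:2]cc1)(C)C`. Begin with what the drawing itself allows. O3 carries H3 and is bonded to a carbon that bears no hydrogen: its other three groups are a methyl group, a fluorophenyl ring, and a six-membered ring with two nitrogens, which in turn carries an amino link to a cyanophenyl ring. The partner of O3 is C7, the carbonyl carbon of the acetyl group. Besides its methyl group and carbonyl oxygen, C7 is bonded to N2, the ring nitrogen with the formal positive charge, and that ring carries a dimethylamino group para to N2. O5 bears the formal negative charge of the acetate and is bonded to C8.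

What happens here is an acyl transfer from an acyl pyridinium ion to an alcohol, with a carboxylate taking the proton.

Two bonds form, O3-C7 and H3-O5, and two break, C7-N2 and O3-H3. That much is bookkeeping, and it leaves the real questions open. At the transition state, how close is O3 to C7, and how much of C7-N2 remains? Where does H3 stand between O3 and O5?

A distance needs a reference. In the reactant the calculation shows C7-N2 at 1.45 Å at the start of the path and an O3-H3 distance of 1.01 Å at the path's reactant end. The saddle point shows 1.99 Å for O3-C7 and 1.05 Å for H3-O5 and 1.52 Å for C7-N2 and 1.48 Å for O3-H3. For the bonds that form, the reference lies in the product, with an O3-C7 distance of 1.35 Å at the path's product end and an H3-O5 distance of 0.98 Å in the path's last minimum.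

How much bond do these distances amount to? Bond orders are Wiberg's, computed with GFN2-xTB. The two bonds that form stand at a bond order of 0.34 for O3-C7 at the transition state and a bond order of 0.66 for H3-O5. The two that break stand at a bond order of 0.84 for C7-N2 and a bond order of 0.18 for O3-H3. What of the acetate itself, where O5 is attached to C8? That bond carries a bond order of 1.23 for C8-O5.

Geometry and bond orders leave the cost open. What is the barrier, and on what footing does that number stand?

The neural network potential OrbMol v2 provided structures and energies. The potential aims to copy ωB97M-V/def2-TZVPD. A small network taught on like steps at the potential's target DFT level adjusted the electronic energies and left the geometries unchanged.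

For the energies, the measure is gas-phase electronic energy, from the reactant-side minimum; at the start of the path the molecules lie together as a single complex. This step has a barrier of 12.5 kcal/mol. And how does the step come out once the products have formed? The balance of the step is a reaction energy of -12.8 kcal/mol from start to end of the path, the products staying together as one complex. The start is one located arrangement of the partners, in one conformer, which need not be the lowest. Zero-point energy is left out of the electronic energies, while a hydrogen moves in this step. At the end of this path the pyridine has left the carbon; a shallow tetrahedral adduct on the way is not ruled out at the reference level.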